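Look at the groups around the reacting atoms as they are drawn. Here is the difluoromethyl member: `FC(F)[CH2:5][OH:7].FC(F)[C:8](C(F)(F)F)=[O:3]>>FC(F)[CH:5]=[O:7].FC(F)[C@@H:8](C(F)(F)F)[OH:3]`. The alcohol `[OH:7][CH2:5]C(F)F` carries a difluoromethyl group on C5, the carbon that also bears the hydroxyl oxygen O7. The ketone `[O:3]=[C:8](C(F)F)C(F)(F)F` has a trifluoromethyl group and a difluoromethyl group on its carbonyl carbon C8.

What do you change? One group on C8: the ketone `[O:3]=[C:8](C1OCCO1)C(F)(F)F` has a 1,3-dioxolan-2-yl group where the difluoromethyl group stood. The change sits directly on an atom that gains a bond, and the alcohol stays the same. Which bonds are involved? H5-C8 and H7-O3 form, while H5-C5 and O7-H7 break. C5-O7 rises to a double bond and C8-O3 drops to a single bond.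

What would you expect from the structures alone? The forecaster reasoned that negative charge would gather on the carbonyl fragment at the transition state. It expected the two fluorines of the difluoromethyl group to pull strongly on C8. It thought the oxygens of the 1,3-dioxolan-2-yl group would pull with less force and feed some density back. The ring was expected to need extra room in a tight cyclic arrangement. The forecaster concluded that the difluoromethyl member would have the lower barrier, and it guessed how wide the gap would be.

Now the energies: unless something else is named, barriers are counted from the separated molecules and given in electronic energy, in the gas phase, at ωB97M-V/def2-TZVP//B3LYP-D3(BJ)/def2-SVP. Take the order of the two barriers: the blind forecast that the difluoromethyl member would have the lower barrier holds: the barrier in electronic energy above the separated molecules at ωB97M-V/def2-TZVP//B3LYP-D3(BJ)/def2-SVP in the gas phase for the 1,3-dioxolan-2-yl member, 29.2 kcal/mol, is higher than that for the difluoromethyl member, 27.5 kcal/mol. And the size of the gap? The barrier in electronic energy above the separated molecules at ωB97M-V/def2-TZVP//B3LYP-D3(BJ)/def2-SVP in the gas phase of the difluoromethyl member lies 1.7 kcal/mol below that of the 1,3-dioxolan-2-yl member. The blind forecast of 2.5 kcal/mol for the gap by which the difluoromethyl member would lie below the other, both barriers taken in electronic energy above the separated molecules at ωB97M-V/def2-TZVP//B3LYP-D3(BJ)/def2-SVP in the gas phase, came out 0.8 kcal/mol too large, which counts as a hit.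

Now you can open up each transition state. The bond orders are of Wiberg's kind, in the IAO basis and the charges are IAO charges, at B3LYP-D3(BJ)/def2-SVP. Where on the path does the saddle point sit? The transition state is central in both members.

Begin with the difluoromethyl member and the atom that carries the change. H5 moves from C5 to C8. At the transition state of the difluoromethyl member, H5-C5 and H5-C8 are about equally far along. Now bring in H7, which moves from O7 to O3. H5-C8 and H7-O3 are about equally far along at the transition state of the difluoromethyl member, and H7-O3 and O7-H7 are about equally far along at the transition state of the difluoromethyl member.

Turn to the 1,3-dioxolan-2-yl member and ask the same question of all four bonds. At the transition state of the 1,3-dioxolan-2-yl member, H5-C8, H7-O3, H5-C5 and O7-H7 are about equally far along.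

Now set the two structures side by side: the two members are about the same in the H5-C8 distance, the H7-O3 distance, the H5-C5 distance, the O7-H7 distance, the charge on H5, the charge on C5, the charge on O7, the charge on H7, the charge on C8 and the charge on O3, all at the transition state.

Where does the step end? The reaction energy in electronic energy between the separate, relaxed molecules of the two sides at ωB97M-V/def2-TZVP//B3LYP-D3(BJ)/def2-SVP in the gas phase for the 1,3-dioxolan-2-yl member, -3.0 kcal/mol, and that for the difluoromethyl member, -4.0 kcal/mol, are about the same.

And the barriers from the calculation that supplied the geometries? The barrier in electronic energy above the separated molecules at B3LYP-D3(BJ)/def2-SVP in the gas phase for the 1,3-dioxolan-2-yl member, 18.4 kcal/mol, is higher than that for the difluoromethyl member, 16.4 kcal/mol.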